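The propyl member: `CCC[C:5]#[N+:2][CH-:8][C:7]1=[C:9]([CH3:6])CCC1>>CCC/[CH:5]=[N:2]/[CH:8]=[C:7]1/CCC[C:9]1=[CH2:6]`

The 4-chlorophenyl member: `Clc1ccc([C:5]#[N+:2][CH-:8][C:7]2=[C:9]([CH3:6])CCC2)cc1>>Clc1ccc(/[CH:5]=[N:2]/[CH:8]=[C:7]2/CCC[C:9]2=[CH2:6])cc1`

The pair shown is made of two reactions of a single class: each time, from left to right as drawn, a [1,6] shift of hydrogen from a methyl group, cis to the dipole on the far carbon of the vinyl group, to the nitrile carbon of a C-vinyl nitrile ylide, giving a 2-azatriene.

Same in both members: the reacting frame and its atom labels, so one account covers the pair. Each left-hand side has a five-membered carbon ring. On the left, C5 is the nitrile carbon, N2 is the nitrogen with the formal positive charge, and C8 is the carbon with the formal negative charge, carrying one hydrogen of its own. C8 is attached to C7, a ring carbon that is double-bonded to its ring neighbour C9. C9 bears the methyl carbon C6, and H6 is one of the methyl hydrogens.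

On the right stands the product, with no formal charges and with double bonds along a row of atoms running from C5 to C6. H6-C5 forms and H6-C6 breaks. C6-C9 rises to a double bond, which makes C6 an exocyclic methylene end. C7-C8 rises to a double bond as well, and C9-C7 drops to a single bond. The triple bond between the nitrile carbon and the nitrogen is a carbon-nitrogen double bond on the right.

The one changed group is the substituent on C5: propyl in the propyl member, 4-chlorophenyl in the 4-chlorophenyl member. On each side it sits on C5 itself, an atom whose bonds change, and on the right it shares that carbon with the former H6.

A difference of 1.0 kcal/mol or less is too close to call; above that, the lower reaction energy is the more negative or less positive one; gas phase and electronic energy are common to the four reaction energies; for both members the reaction energy is taken between the reactant and the product, each at its lowest located minimum, right-hand side less left-hand side; structures are not part of the comparison: reactants and products are those optimised at B3LYP-D3(BJ)/def2-SVP for both levels.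

At B3LYP-D3(BJ)/def2-SVP the propyl member shows a reaction energy of -20.0 kcal/mol, the 4-chlorophenyl member one of -22.2 kcal/mol: a difference of 2.2 kcal/mol, and the 4-chlorophenyl member lies lower.

At ωB97M-V/def2-TZVP the reaction energy of the propyl member is -23.8 kcal/mol and that of the 4-chlorophenyl member -24.8 kcal/mol; with a difference of 1.0 kcal/mol no lower member is named.

The difference, the 4-chlorophenyl member's reaction energy less the propyl member's, is what a formal exchange would cost or give: the 4-chlorophenyl member's reaction forwards together with the propyl member's backwards.

On going from B3LYP-D3(BJ)/def2-SVP to ωB97M-V/def2-TZVP the reaction energy of the propyl member shifts by -3.8 kcal/mol, the one of the 4-chlorophenyl member by -2.6 kcal/mol; the difference between the two changes by 1.2 kcal/mol, from -2.2 kcal/mol to -1.0 kcal/mol.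

Within the class (123 counted pairs from 113 reactions), the median shift of a reaction energy is 3.7 kcal/mol in size, the median change of a difference 0.7 kcal/mol; eight in ten differences change by 1.2 kcal/mol or less; a lower member can be named at B3LYP-D3(BJ)/def2-SVP in 88 pairs: at ωB97M-V/def2-TZVP the same member is lower in 69, the other in none, and the call is too close in 19; the pairs counted for the class include this pair.

If a further pair from the class is to be judged, the difference at ωB97M-V/def2-TZVP can be put equal to the one at B3LYP-D3(BJ)/def2-SVP, a rule that is off by 1.2 kcal/mol or less eight times out of ten; the lower member stays the lower in 69 of 88 pairs that can be ranked; single reaction energies are shifted at least twice as much, 3.7 kcal/mol against 0.7 kcal/mol in the median; the accuracy of either level is not what these counts test.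

Held against that rule, this pair's difference changes by 1.2 kcal/mol, within the rule's 1.2 kcal/mol; the ranking that can be given at B3LYP-D3(BJ)/def2-SVP, with the 4-chlorophenyl member lower, is too close to call at ωB97M-V/def2-TZVP.

How often such an estimate holds was counted on some computed cases of the class; for further cases it may hold less often.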